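Both reactions start from the same dipole, `O=C1CC[N+:3](=[CH2:5])[N-:2]1`, a five-membered ring that holds two adjacent nitrogens. N2 carries the formal negative charge and stands next to the ring carbonyl; N3 carries the formal positive charge and is double-bonded to the exocyclic methylene carbon C5. The partner is `C[C:4](C=O)=[CH2:6]` in the formyl member and `C[C:4]([N+](=O)[O-])=[CH2:6]` in the nitro member. In each alkene the double bond runs from C4, which bears a methyl group and the varied group, to the unsubstituted methylene end C6. The formyl reaction as drawn is `O=C1CC[N+:3](=[CH2:5])[N-:2]1.C[C:4](C=O)=[CH2:6]>>C[C@:4]1(C=O)[CH2:5][N:3]2CCC(=O)[N:2]2[CH2:6]1`. Two bonds form, C5-C4 and N2-C6. The one change is the group on C4, an atom that gains a bond.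

The forecaster reasoned that the acceptor orbital of the alkene would govern its reaction with the dipole. It reasoned that a nitro group would withdraw electrons more strongly than a formyl group and would hold charge on C4 better. It argued that the nitro alkene would be more polarised and would have the lower acceptor orbital. The forecaster expected the nitro member to have the lower barrier and guessed the size of the gap between the two.

The setting, unless another is named: electronic energy, ωB97M-V/def2-TZVP//B3LYP-D3(BJ)/def2-SVP, the gas phase, with a barrier measured from the separated molecules. Each member's transition state is the exo one; the endo paths are not compared here. The blind forecast that the nitro member would have the lower barrier holds: the barrier in electronic energy above the separated molecules at ωB97M-V/def2-TZVP//B3LYP-D3(BJ)/def2-SVP in the gas phase for the nitro member, 6.5 kcal/mol, is lower than that for the formyl member, 9.1 kcal/mol. On the size of the gap, the blind forecast of 2.5 kcal/mol for the gap by which the nitro member would lie below the other, both barriers taken in electronic energy above the separated molecules at ωB97M-V/def2-TZVP//B3LYP-D3(BJ)/def2-SVP in the gas phase, came out 0.1 kcal/mol too small, which counts as a hit. Going from the formyl group to the nitro group on C4, the barrier in electronic energy above the separated molecules at ωB97M-V/def2-TZVP//B3LYP-D3(BJ)/def2-SVP in the gas phase of the nitro member lies 2.6 kcal/mol below that of the formyl member.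

What do the two transition states look like? The varied group stands on C4, one end of the forming bond C5-C4, and this bond comes up for inspection next. In the optimised structures, C5-C4 at the transition state of the nitro member, 2.42 Å, is longer than that bond at the transition state of the formyl member, 2.27 Å. A length can be read beside the progress of the bond. Bond orders are Wiberg bond orders in the IAO basis, at B3LYP-D3(BJ)/def2-SVP. For C5-C4 itself, the share of its change in bond order that C5-C4 has made at the transition state of the formyl member, 34%, is larger than that at the transition state of the nitro member, 25%.

The other new bond, N2-C6, joins the nitrogen terminus of the dipole to the methylene end of the alkene, next to the atom that carries the varied group. In the same structures, N2-C6 at the transition state of the nitro member, 1.93 Å, is shorter than that bond at the transition state of the formyl member, 2.02 Å. Its progress comes next: the share of its change in bond order that N2-C6 has made at the transition state of the formyl member, 44%, and that at the transition state of the nitro member, 47%, are about the same. Within the nitro member the two bonds can be set against each other: at the transition state of the nitro member, N2-C6 is further along than C5-C4. As for the position of the saddle point along the path, the transition state is early in both members.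

The step ends in the fused products `C[C@]1(C=O)CN2CCC(=O)N2C1` and `C[C@]1([N+](=O)[O-])CN2CCC(=O)N2C1`, and the reaction energy in electronic energy between the separate, relaxed molecules of the two sides at ωB97M-V/def2-TZVP//B3LYP-D3(BJ)/def2-SVP in the gas phase for the nitro member, -44.4 kcal/mol, is lower than that for the formyl member, -40.4 kcal/mol.

Does the barrier go along with the C5-C4 distance at the transition state in this pair?

In this pair the lower barrier in electronic energy above the separated molecules at ωB97M-V/def2-TZVP//B3LYP-D3(BJ)/def2-SVP in the gas phase goes with the longer C5-C4 distance at the transition state.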